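`FC(F)(F)[C:7]#[CH:3].Cl[B:1](Cl)[Cl:2]`

The question is what number stands for the barrier of this step, and how that number moves with the kind of energy, the level of theory and the medium.

C7-B1 and C3-Cl2 have to be made and B1-Cl2 has to be broken in `FC(F)(F)[C:7]#[CH:3].Cl[B:1](Cl)[Cl:2]>>FC(F)(F)/[C:7](=[CH:3]/[Cl:2])[B:1](Cl)Cl`. Two bonds form and one breaks. C7-C3 is drawn triple on the left and double on the right. Cl2 passes from boron to C3, the carbon that carries hydrogen. B1 ends on C7, the carbon that bears the trifluoromethyl group, and keeps its other two chlorines. As drawn, from left to right, this step is a haloboration of an alkyne, boron and the halogen adding to one side over four centres.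

How high does the saddle point of this step stand? And which number does one mean by that height? The level is ωB97M-V/def2-TZVP//B3LYP-D3(BJ)/def2-SVP in the gas phase and the energies are given in electronic energy, unless something else is named; a barrier is counted from the separated molecules. On that footing the calculation places a barrier in electronic energy above the separated molecules at ωB97M-V/def2-TZVP//B3LYP-D3(BJ)/def2-SVP in the gas phase that comes to 22.6 kcal/mol.

The kinds of energy come next, one at a time. With the zero-point vibrations counted, the step shows a barrier in electronic energy with zero-point energy above the separated molecules at ωB97M-V/def2-TZVP//B3LYP-D3(BJ)/def2-SVP in the gas phase that comes to 22.9 kcal/mol. Enthalpy brings a barrier in enthalpy above the separated molecules at ωB97M-V/def2-TZVP//B3LYP-D3(BJ)/def2-SVP in the gas phase that comes to 22.6 kcal/mol. Free energy in the harmonic treatment brings a barrier in free energy (harmonic, 1 atm) above the separated molecules at ωB97M-V/def2-TZVP//B3LYP-D3(BJ)/def2-SVP in the gas phase that comes to 33.8 kcal/mol.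

The treatment of low modes after Grimme gives each vibration an entropy between that of a harmonic oscillator and that of a free rotor, the closer to the rotor the softer the vibration, while zero-point energy and enthalpy stay harmonic. So treated, the step has a barrier in free energy (low modes after Grimme, 1 atm) above the separated molecules at ωB97M-V/def2-TZVP//B3LYP-D3(BJ)/def2-SVP in the gas phase that comes to 34.6 kcal/mol.

The standard state is the remaining choice. In the harmonic treatment the step then has a barrier in free energy (harmonic, 1 M) above the separated molecules at ωB97M-V/def2-TZVP//B3LYP-D3(BJ)/def2-SVP in the gas phase that comes to 31.9 kcal/mol. With the low modes after Grimme it has a barrier in free energy (low modes after Grimme, 1 M) above the separated molecules at ωB97M-V/def2-TZVP//B3LYP-D3(BJ)/def2-SVP in the gas phase that comes to 32.7 kcal/mol.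

Now keep the geometries and change the level of theory. The barrier in electronic energy above the separated molecules in the gas phase, always with the saddle point and the minima on both sides as optimised at B3LYP-D3(BJ)/def2-SVP, comes to 18.0 kcal/mol at B3LYP-D3(BJ)/def2-SVP, 17.6 kcal/mol at B3LYP-D3(BJ)/6-31G(d), 15.0 kcal/mol at PBE0-D3(BJ)/def2-SVP, 19.3 kcal/mol at PBE0-D3(BJ)/def2-TZVP and 22.6 kcal/mol at ωB97M-V/def2-TZVP. Taking the geometry's own level as the reference, going from B3LYP-D3(BJ)/def2-SVP to B3LYP-D3(BJ)/6-31G(d)//B3LYP-D3(BJ)/def2-SVP, in electronic energy in the gas phase, moves the barrier, counted from the separated molecules, by 0.4 kcal/mol, which counts as about the same. In the same comparison, going from B3LYP-D3(BJ)/def2-SVP to PBE0-D3(BJ)/def2-SVP//B3LYP-D3(BJ)/def2-SVP, in electronic energy in the gas phase, lowers the barrier, counted from the separated molecules, by 3.0 kcal/mol. Next, going from B3LYP-D3(BJ)/def2-SVP to PBE0-D3(BJ)/def2-TZVP//B3LYP-D3(BJ)/def2-SVP, in electronic energy in the gas phase, raises the barrier, counted from the separated molecules, by 1.3 kcal/mol.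

The medium comes last, with two continuum models for each of two solvents. Here, going from the gas phase to a conductor-like polarizable continuum model of acetonitrile at B3LYP-D3(BJ)/def2-SVP, in electronic energy, lowers the barrier, counted from the separated molecules, by 3.5 kcal/mol. Further, going from the gas phase to the SMD (solvation model based on density) continuum model of acetonitrile at B3LYP-D3(BJ)/def2-SVP, in electronic energy, lowers the barrier, counted from the separated molecules, by 4.1 kcal/mol. Then, going from the gas phase to a conductor-like polarizable continuum model of toluene at B3LYP-D3(BJ)/def2-SVP, in electronic energy, lowers the barrier, counted from the separated molecules, by 1.8 kcal/mol. Finally, going from the gas phase to the SMD (solvation model based on density) continuum model of toluene at B3LYP-D3(BJ)/def2-SVP, in electronic energy, lowers the barrier, counted from the separated molecules, by 1.5 kcal/mol.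

Where does the step lead? The step has a -19.0 kcal/mol reaction energy in electronic energy between the minima at the two ends of the path at ωB97M-V/def2-TZVP//B3LYP-D3(BJ)/def2-SVP in the gas phase. The path has a -21.0 kcal/mol reaction energy in electronic energy between the minima at the two ends of the path at B3LYP-D3(BJ)/def2-SVP in the gas phase.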